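`c1ccc([CH:4]=[N+:8]=[N-:2])cc1.COC(OC)[C:5]#[CH:6]`

Two bonds have to be made, C4-C6 and N2-C5, and the reaction as drawn is `c1ccc([CH:4]=[N+:8]=[N-:2])cc1.COC(OC)[C:5]#[CH:6]>>COC(OC)[C:5]1=[CH:6][C@H:4](c2ccccc2)[N:8]=[N:2]1`. Nothing has to break outright: every atom keeps its old neighbours. C4 is the diazo carbon, carrying the phenyl ring and one hydrogen. N8 is the central nitrogen and N2 the terminal one. C5 carries the dimethoxymethyl group, and C6 is the alkyne end with its hydrogen. So C4 gets joined to C6, N2 gets joined to C5, and a five-membered ring closes through C4, N8, N2, C5 and C6. C4-N8 drops to a single bond. C6-C5 is triple on the left and double on the right.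

The step drawn here, read from left to right, is a 1,3-dipolar cycloaddition of a diazo compound to an alkyne.

At the saddle point the reacting atoms form a ring of five atoms. That saddle point and the minima on both sides were optimised at B3LYP-D3(BJ)/def2-SVP. Every other level I use is a single point on those geometries.

Two questions are open. How high is the barrier? How far does the number differ from level to level?

I start with the geometry's own level. Energies are given in electronic energy at B3LYP-D3(BJ)/def2-SVP in the gas phase and a barrier is counted from the separated molecules, unless something else is named. The calculation gives an 11.0 kcal/mol barrier at B3LYP-D3(BJ)/def2-SVP in the gas phase, in electronic energy, above the separated molecules. For the two sides I have a -51.4 kcal/mol reaction energy at B3LYP-D3(BJ)/def2-SVP in the gas phase, in electronic energy, between the separate, relaxed molecules of the two sides.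

Now I change the functional and the basis set at once. Here I get a 12.4 kcal/mol barrier at PBE0-D3(BJ)/def2-TZVP//B3LYP-D3(BJ)/def2-SVP in the gas phase, in electronic energy, above the separated molecules. In electronic energy in the gas phase, the change from B3LYP-D3(BJ)/def2-SVP to PBE0-D3(BJ)/def2-TZVP//B3LYP-D3(BJ)/def2-SVP raises the barrier, counted from the separated molecules, by 1.4 kcal/mol. The two sides stand at a -56.2 kcal/mol reaction energy at PBE0-D3(BJ)/def2-TZVP//B3LYP-D3(BJ)/def2-SVP in the gas phase, in electronic energy, between the separate, relaxed molecules of the two sides.

On to the next functional, starting with its small basis set. Its single point yields a 12.8 kcal/mol barrier at M06-2X/6-31G(d)//B3LYP-D3(BJ)/def2-SVP in the gas phase, in electronic energy, above the separated molecules. In electronic energy in the gas phase, the change from B3LYP-D3(BJ)/def2-SVP to M06-2X/6-31G(d)//B3LYP-D3(BJ)/def2-SVP raises the barrier, counted from the separated molecules, by 1.8 kcal/mol. Between the two sides lies a -56.2 kcal/mol reaction energy at M06-2X/6-31G(d)//B3LYP-D3(BJ)/def2-SVP in the gas phase, in electronic energy, between the separate, relaxed molecules of the two sides.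

I swap the basis set and leave the rest alone. Computed this way, the step has a 14.2 kcal/mol barrier at M06-2X/6-311+G(d,p)//B3LYP-D3(BJ)/def2-SVP in the gas phase, in electronic energy, above the separated molecules. In electronic energy in the gas phase, the change from B3LYP-D3(BJ)/def2-SVP to M06-2X/6-311+G(d,p)//B3LYP-D3(BJ)/def2-SVP raises the barrier, counted from the separated molecules, by 3.2 kcal/mol. The two sides now show a -51.5 kcal/mol reaction energy at M06-2X/6-311+G(d,p)//B3LYP-D3(BJ)/def2-SVP in the gas phase, in electronic energy, between the separate, relaxed molecules of the two sides.

One functional remains, and I take it with two basis sets. With the first I find a 14.9 kcal/mol barrier at ωB97X-D/6-311+G(d,p)//B3LYP-D3(BJ)/def2-SVP in the gas phase, in electronic energy, above the separated molecules. In electronic energy in the gas phase, the change from B3LYP-D3(BJ)/def2-SVP to ωB97X-D/6-311+G(d,p)//B3LYP-D3(BJ)/def2-SVP raises the barrier, counted from the separated molecules, by 3.9 kcal/mol. That single point also carries a -55.0 kcal/mol reaction energy at ωB97X-D/6-311+G(d,p)//B3LYP-D3(BJ)/def2-SVP in the gas phase, in electronic energy, between the separate, relaxed molecules of the two sides.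

Last basis set. The step here has a 16.9 kcal/mol barrier at ωB97X-D/def2-TZVP//B3LYP-D3(BJ)/def2-SVP in the gas phase, in electronic energy, above the separated molecules, and its two sides have a -52.7 kcal/mol reaction energy at ωB97X-D/def2-TZVP//B3LYP-D3(BJ)/def2-SVP in the gas phase, in electronic energy, between the separate, relaxed molecules of the two sides. In electronic energy in the gas phase, the change from B3LYP-D3(BJ)/def2-SVP to ωB97X-D/def2-TZVP//B3LYP-D3(BJ)/def2-SVP raises the barrier, counted from the separated molecules, by 5.9 kcal/mol.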